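Notes to self: what the barrier of this step means, and how many numbers can wear that name.

Reaction as drawn: `[CH3:4][OH:6].Clc1cccc(C[CH:5]=[O:1])c1>>[CH2:4]=[O:6].Clc1cccc(C[CH2:5][OH:1])c1`. On the left, C4 of `[CH3:4][OH:6]` carries three hydrogens, among them H4, and the hydroxyl oxygen O6, which carries H6. In `[O:1]=[CH:5]Cc1cccc(Cl)c1`, C5 is an aldehyde carbon: it carries O1 and one hydrogen, and a methylene links it to a benzene ring with chlorine in the meta position. In the same step H4-C4 breaks and H4-C5 forms, while O6-H6 breaks and H6-O1 forms. C4-O6 rises to a double bond and C5-O1 drops to a single bond. The right side holds `C=O` and `OCCc1cccc(Cl)c1`. As drawn, from left to right, this step is an uncatalysed transfer of two hydrogens from an alcohol to a carbonyl group.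

What should this cost? With no metal centre to hold both oxygens, the transfer would be costly. The forecaster reasoned that the aldehyde carbonyl would be only mildly activated. The chlorophenyl group should pull only weakly through the methylene on C5. The forecaster argued that methanol would be a poor hydride donor because a single oxygen would have to stabilise the carbocation-like character at C4. For the energy balance, the forecaster reasoned that the two alcohols would roughly cancel. Formaldehyde should be the least stabilised carbonyl of all because it would lack an alkyl group to donate into its carbon-oxygen double bond. The forecaster concluded that the step would run uphill.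

Now for numbers: the level is ωB97M-V/def2-TZVP//B3LYP-D3(BJ)/def2-SVP in the gas phase and the energies are given in electronic energy, unless something else is named; a barrier is counted from the separated molecules. The double transfer costs a barrier in electronic energy above the separated molecules at ωB97M-V/def2-TZVP//B3LYP-D3(BJ)/def2-SVP in the gas phase that comes to 29.5 kcal/mol. The blind forecast of 40.0 kcal/mol for the barrier in electronic energy above the separated molecules at ωB97M-V/def2-TZVP//B3LYP-D3(BJ)/def2-SVP in the gas phase came out 10.5 kcal/mol too high.

Next, the starting point of the count. The separated molecules are one zero, and the complex that the two molecules form at the reactant end is another. The same saddle point then carries a barrier in electronic energy above the complex of the two partners at ωB97M-V/def2-TZVP//B3LYP-D3(BJ)/def2-SVP in the gas phase that comes to 36.9 kcal/mol. Counted from the complex of the two partners the barrier in electronic energy at B3LYP-D3(BJ)/def2-SVP in the gas phase is 11.2 kcal/mol higher than counted from the separated molecules. Keep basis-set superposition in mind: with a double-zeta basis, partners that sit close use each other's basis functions, so the complex and the saddle point both come out a few kcal/mol too low relative to the separated molecules.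

Second question: the level. Keep the structures and swap the energy method. Keeping the structures of the saddle point and of the minima on both sides as B3LYP-D3(BJ)/def2-SVP gave them, the barrier in electronic energy above the separated molecules in the gas phase is 19.6 kcal/mol at B3LYP-D3(BJ)/def2-SVP, 17.6 kcal/mol at PBE0-D3(BJ)/def2-SVP, 22.5 kcal/mol at PBE0-D3(BJ)/def2-TZVP, 28.8 kcal/mol at ωB97X-D/6-311+G(d,p) and 29.5 kcal/mol at ωB97M-V/def2-TZVP. Taking the three shifts one at a time, set against B3LYP-D3(BJ)/def2-SVP, PBE0-D3(BJ)/def2-SVP//B3LYP-D3(BJ)/def2-SVP lowers the barrier, counted from the separated molecules, by 2.0 kcal/mol, both in electronic energy in the gas phase. Next, set against B3LYP-D3(BJ)/def2-SVP, PBE0-D3(BJ)/def2-TZVP//B3LYP-D3(BJ)/def2-SVP raises the barrier, counted from the separated molecules, by 2.9 kcal/mol, both in electronic energy in the gas phase. Finally, set against B3LYP-D3(BJ)/def2-SVP, ωB97X-D/6-311+G(d,p)//B3LYP-D3(BJ)/def2-SVP raises the barrier, counted from the separated molecules, by 9.2 kcal/mol, both in electronic energy in the gas phase.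

Last, where the step leads. The path ends show a 2.9 kcal/mol reaction energy in electronic energy between the minima at the two ends of the path at ωB97M-V/def2-TZVP//B3LYP-D3(BJ)/def2-SVP in the gas phase. The path also has a 2.8 kcal/mol reaction energy in electronic energy between the minima at the two ends of the path at B3LYP-D3(BJ)/def2-SVP in the gas phase. The two sides have a 3.2 kcal/mol reaction energy in electronic energy between the separate, relaxed molecules of the two sides at ωB97M-V/def2-TZVP//B3LYP-D3(BJ)/def2-SVP in the gas phase. The blind forecast of 6.0 kcal/mol for the reaction energy in electronic energy between the separate, relaxed molecules of the two sides at ωB97M-V/def2-TZVP//B3LYP-D3(BJ)/def2-SVP in the gas phase came out 2.8 kcal/mol too high.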